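`CC/[CH:8]=[N+:7](/C)[O-:3].CC(=O)[C:5](C)=[CH2:2]`

Notes to self, one saddle point across several levels. Five atoms make up the ring of the reacting atoms at the saddle point, C8, N7, O3, C2 and C5, and the reaction as drawn is `CC/[CH:8]=[N+:7](/C)[O-:3].CC(=O)[C:5](C)=[CH2:2]>>CC[C@H:8]1[N:7](C)[O:3][CH2:2][C@@:5]1(C)C(C)=O`.

As drawn, from left to right, this step is a 1,3-dipolar cycloaddition of a nitrone to an alkene.

Reading the drawing: C8 carries the ethyl group and is double-bonded to N7. N7 carries a methyl group and O3, with the positive formal charge on N7 and the negative one on O3. In the other molecule, C5 carries a methyl group and the acetyl group, and C2 is the methylene end of the double bond C5-C2. Two bonds form, C8-C5 and O3-C2. C8-N7 drops to a single bond, and C5-C2 drops to a single bond in the same step. The saddle point I am looking at is exo, with the acetyl carbonyl group s-trans to the reacting double bond C5-C2.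

The saddle point and the minima on both sides were optimised at B3LYP-D3(BJ)/def2-SVP. Every other level in these notes is a single point on those geometries. What is open: how high is the barrier at the geometry's own level? What does each other level give for this saddle point, and how far is that from the starting number? And what does each give for the reaction energy?

Unless something else is named, barriers are counted from the separated molecules and given in electronic energy, in the gas phase, at B3LYP-D3(BJ)/def2-SVP. The starting number for this saddle point is a 10.0 kcal/mol barrier above the separated molecules, in electronic energy at B3LYP-D3(BJ)/def2-SVP in the gas phase. For the reaction as a whole, the calculation gives a reaction energy of -23.9 kcal/mol between the separate, relaxed molecules of the two sides, in electronic energy at B3LYP-D3(BJ)/def2-SVP in the gas phase.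

Now the neighbouring level with the same basis set: what does B3LYP/def2-SVP give? Its single point comes to a 20.8 kcal/mol barrier above the separated molecules, in electronic energy at B3LYP/def2-SVP//B3LYP-D3(BJ)/def2-SVP in the gas phase. The reaction side of it is a reaction energy of -13.4 kcal/mol between the separate, relaxed molecules of the two sides, in electronic energy at B3LYP/def2-SVP//B3LYP-D3(BJ)/def2-SVP in the gas phase. From B3LYP-D3(BJ)/def2-SVP to B3LYP/def2-SVP//B3LYP-D3(BJ)/def2-SVP the barrier, counted from the separated molecules, rises by 10.8 kcal/mol; both barriers are in electronic energy in the gas phase.

Back to the geometry's own functional, with the other basis set: what about B3LYP-D3(BJ)/def2-TZVP? Here the saddle point stands at a 15.4 kcal/mol barrier above the separated molecules, in electronic energy at B3LYP-D3(BJ)/def2-TZVP//B3LYP-D3(BJ)/def2-SVP in the gas phase. The two sides of the reaction are separated by a reaction energy of -15.3 kcal/mol between the separate, relaxed molecules of the two sides, in electronic energy at B3LYP-D3(BJ)/def2-TZVP//B3LYP-D3(BJ)/def2-SVP in the gas phase. From B3LYP-D3(BJ)/def2-SVP to B3LYP-D3(BJ)/def2-TZVP//B3LYP-D3(BJ)/def2-SVP the barrier, counted from the separated molecules, rises by 5.4 kcal/mol; both barriers are in electronic energy in the gas phase.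

Next, a different functional with a different basis set, M06-2X/6-31G(d). What comes out there? This single point yields an 11.0 kcal/mol barrier above the separated molecules, in electronic energy at M06-2X/6-31G(d)//B3LYP-D3(BJ)/def2-SVP in the gas phase. For the reaction it yields a reaction energy of -33.5 kcal/mol between the separate, relaxed molecules of the two sides, in electronic energy at M06-2X/6-31G(d)//B3LYP-D3(BJ)/def2-SVP in the gas phase. From B3LYP-D3(BJ)/def2-SVP to M06-2X/6-31G(d)//B3LYP-D3(BJ)/def2-SVP the barrier, counted from the separated molecules, moves by 1.0 kcal/mol: the two values count as about the same; both barriers are in electronic energy in the gas phase.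

Last functional, taken with both basis sets in turn, the smaller name first: what does ωB97X-D/def2-SVP give? The saddle point comes out with a 12.0 kcal/mol barrier above the separated molecules, in electronic energy at ωB97X-D/def2-SVP//B3LYP-D3(BJ)/def2-SVP in the gas phase. Its reaction figure is a reaction energy of -31.2 kcal/mol between the separate, relaxed molecules of the two sides, in electronic energy at ωB97X-D/def2-SVP//B3LYP-D3(BJ)/def2-SVP in the gas phase. From B3LYP-D3(BJ)/def2-SVP to ωB97X-D/def2-SVP//B3LYP-D3(BJ)/def2-SVP the barrier, counted from the separated molecules, rises by 2.0 kcal/mol; both barriers are in electronic energy in the gas phase.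

And ωB97X-D/def2-TZVP? On the same geometries there is a 17.1 kcal/mol barrier above the separated molecules, in electronic energy at ωB97X-D/def2-TZVP//B3LYP-D3(BJ)/def2-SVP in the gas phase. Beside it stands a reaction energy of -23.7 kcal/mol between the separate, relaxed molecules of the two sides, in electronic energy at ωB97X-D/def2-TZVP//B3LYP-D3(BJ)/def2-SVP in the gas phase. From B3LYP-D3(BJ)/def2-SVP to ωB97X-D/def2-TZVP//B3LYP-D3(BJ)/def2-SVP the barrier, counted from the separated molecules, rises by 7.1 kcal/mol; both barriers are in electronic energy in the gas phase.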